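I start with what is drawn. One partner is `CC(=O)O`, labelled `C[C:5](O)=[O:4]`. C5 carries a methyl group, a hydroxyl group and the doubly bonded O4. The other partner is `C=C=CN`, labelled `C=[C:8]=[CH:6][NH2:1]`. C8 is the middle carbon of the allene. On one side it holds a terminal methylene end, on the other C6. C6 bears N1, and N1 bears H1.

The product is `[H]/[N:1]=[CH:6]/[C:8](=C)[C:5](C)(O)[OH:4]`. I compare it with the partners. C5-C8 forms. O4-H1 forms. N1-H1 breaks. In the drawing, C6-C8 drops to a single bond, N1-C6 rises to a double bond, and C5-O4 drops to a single bond. The atoms N1, H1, O4, C5, C8 and C6 close a ring of six atoms at the transition state.

What would one expect from this alone? The forecaster reasoned that the amino group should make C8 a strong nucleophile. It reasoned that the hydroxyl group on C5 should make the carbonyl carbon a reluctant target. From these two pulls it guessed a barrier of middling height. The forecaster expected the carbon-carbon bond to go ahead while H1 would still stay on nitrogen. It expected the hydrogen to cross afterwards in a second phase, so that the path would run in two stages. Within that crossing, the forecaster thought that H1 would draw toward O4 before its bond to nitrogen would stretch. The transition state should then lie midway along the path.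

Now I walk the path. I fix my conventions: barriers are counted from the complex of the two partners; unless something else is named they are given in electronic energy, in the gas phase, at B3LYP-D3(BJ)/def2-SVP. Also, the charges are IAO charges and the bond orders are of Wiberg's kind, in the IAO basis.

I look near the reactant end, at the gap between the two carbons and at where H1 stands. The calculation gives this: 6% into the stretch of the path in which the bonds change, the electronic energy at B3LYP-D3(BJ)/def2-SVP in the gas phase stands at 22.2 kcal/mol above the complex of the two partners; C5-C8 is 2.37 Å long (bond order 0.11), O4-H1 is 1.80 Å long (0.07), N1-H1 is 1.02 Å long (0.83).

Where is the top? By the calculation, the transition state lies at 46% of the stretch of the path in which the bonds change. On the position: the blind forecast that the transition state would be central does not hold: judged by how far the bond changes have come, the transition state is early.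

How high is it? The calculation gives a barrier of 32.0 kcal/mol in electronic energy above the complex of the two partners at B3LYP-D3(BJ)/def2-SVP in the gas phase. A second treatment on the same geometry gives a barrier of 33.2 kcal/mol in electronic energy above the complex of the two partners at ωB97M-V/def2-TZVP//B3LYP-D3(BJ)/def2-SVP in the gas phase. On the height: the blind forecast of 22.0 kcal/mol for the barrier in electronic energy above the complex of the two partners at B3LYP-D3(BJ)/def2-SVP in the gas phase came out 10.0 kcal/mol too low.

Next I look beyond the top. The thing to watch is H1, between N1 and O4. The calculation finds that 75% into the stretch of the path in which the bonds change, the electronic energy at B3LYP-D3(BJ)/def2-SVP in the gas phase stands at 16.4 kcal/mol above the complex of the two partners; C5-C8 is 1.73 Å long (bond order 0.82), O4-H1 is 1.04 Å long (0.62), N1-H1 is 1.46 Å long (0.26).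

Which bond sets the pace? According to the calculation, along the path O4-H1 lags behind C5-C8. Likewise, along the path N1-H1 lags behind C5-C8.

And the two bonds to H1 among themselves? On the sequence: the blind forecast that O4-H1 would change before N1-H1 along the path does not hold: along the path O4-H1 and N1-H1 change together.

What remains is the form of the path as a whole. On that: the forecast that the path would run in two stages does not hold: the path has a single stage.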